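`C[N:6]1[C:9](=O)[CH2:1][C@:5]1(C)c1cccc(C(F)(F)F)c1`

The bonds to be made and broken lie among C1-C9, C5-N6, C1-C5 and N6-C9, whose atoms carry their labels in the reaction `C[N:6]1[C:9](=O)[CH2:1][C@:5]1(C)c1cccc(C(F)(F)F)c1>>C[N:6]=[C:9]=O.C[C:5](c1cccc(C(F)(F)F)c1)=[CH2:1]`.

The step drawn here, read from left to right, is a [2+2] cycloreversion of a beta-lactam to an alkene and an isocyanate.

The reactant is a four-membered ring with the atoms in the sequence N6, C9, C1, C5, closed by the bond from C5 to N6. N6 is the ring nitrogen and carries a methyl group. C9 is the carbonyl carbon, bonded to N6 on one side and C1 on the other. C1 is a methylene carbon lying between C9 and C5. C5 has no hydrogen: its four bonds go to C1, N6, a methyl group and an aryl ring, and it is a stereocentre. The aryl ring is a phenyl ring with a trifluoromethyl group meta to C5.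

Two ring bonds break, C1-C9 and C5-N6, and they stand opposite each other in the ring. C1-C5 rises to a double bond, and N6-C9 rises to a double bond. The ring is open in the products, which are two separate molecules. In the alkene, C1 is a terminal methylene carbon and C5 is no longer a stereocentre. In the isocyanate, C9 bears two double bonds, one to N6 and one to oxygen.

In this class one molecule passes through the saddle point; level, geometries and harmonic frequencies: B3LYP-D3(BJ)/def2-SVP, gas phase; both barriers count from the reactant at its lowest located minimum.

Zero-point energy is what a molecule's vibrations keep at absolute zero; a barrier takes in its change from starting point to saddle point.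

-2.2 kcal/mol: that is the correction of this step, whose barrier is 46.3 kcal/mol in electronic energy and 44.1 kcal/mol with zero-point energy.

-3.3 kcal/mol is the median correction over 46 of the class's steps, and -3.5 kcal/mol to -2.5 kcal/mol holds four in five of them; the step told here lies over that range.

The rule to carry over: electronic barrier less 3.3 kcal/mol gives the barrier with zero-point energy, within 0.8 kcal/mol for at least four in five counted steps.

Checked on this step itself: 43.0 kcal/mol from the rule, 44.1 kcal/mol from the calculation, a distance of 1.1 kcal/mol, outside the margin.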